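Three bonds have to change in `C[S@@:9](=[O:2])[S:5][CH2:7]c1cccc(F)c1>>C[S:9][OH:2].Fc1cccc([CH:7]=[S:5])c1`: H7-O2 forms, and H7-C7 and S5-S9 break. As drawn, from left to right, this step is a syn elimination of a thiosulfinate over five centres, giving a thiocarbonyl compound and a sulfenic acid. The reactant, `C[S@@:9](=[O:2])[S:5][CH2:7]c1cccc(F)c1`, is a thiosulfinate with two sulfur atoms joined to each other. S9 bears a methyl group and O2 as well as S5, and it is drawn with a defined configuration. S5 links S9 to C7, a methylene carbon that carries H7, a second hydrogen and a benzene ring; fluorine stands on that ring meta to C7. The product side holds two separate molecules. One is the sulfenic acid `C[S:9][OH:2]`, in which S9 carries the methyl group and O2, and O2 carries the former H7, the hydrogen that passes from C7. No configuration is drawn at S9 in this molecule. The other is the thiocarbonyl compound `Fc1cccc([CH:7]=[S:5])c1`, in which C7 carries the fluorinated ring and one hydrogen. C7-S5 rises to a double bond, and S5 has C7 as its only partner. S9-O2 drops to a single bond. The reacting atoms C7, S5, S9, O2 and H7 form a ring of five at the transition state. Electronic energies in the gas phase are used throughout; each reaction energy is taken between the separate, relaxed molecules of the two sides; only the level of the energy changes: the geometries are those of B3LYP-D3(BJ)/def2-SVP. The reaction energy of this step is 13.3 kcal/mol at B3LYP-D3(BJ)/def2-SVP, 20.3 kcal/mol at B3LYP-D3(BJ)/def2-TZVP; that is a shift of +7.0 kcal/mol. Over 83 counted steps of this class, the same change of level shifts the reaction energy by +7.1 kcal/mol in the median, by +5.6 kcal/mol to +8.2 kcal/mol in eight of ten; among those counted, this step lies inside that span. For a further step in this class, the estimate of the reaction energy at B3LYP-D3(BJ)/def2-TZVP is the value at B3LYP-D3(BJ)/def2-SVP plus 7.1 kcal/mol, allowing 1.5 kcal/mol, that span's farthest reach from its median; it is the shift's spread that the margin measures: how near either level comes to the true value is another matter. Worked on this step, 13.3 kcal/mol plus 7.1 kcal/mol makes 20.4 kcal/mol; the value computed at B3LYP-D3(BJ)/def2-TZVP is 20.3 kcal/mol, 0.1 kcal/mol away, inside the margin.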